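`N[c:1]1[cH:6][n:7][cH:2][n:3]1N`

Two bonds carry this step for me. C2-C6 forms. N3-C2 breaks. I start from `N[c:1]1[cH:6][n:7][cH:2][n:3]1N`, a ring of five atoms in which C1, C6, N7, C2 and N3 follow one another round the ring. C1 bears an amino group. N3 bears the other one. The end of the path is `N/[C:1]([C@@H:6]1[N:7]=[CH:2]1)=[N:3]\N`.

I read the product next. C6, N7 and C2 now make a ring of three atoms. C1 hangs on C6 from outside that small ring, and N3 stays on C1 with its amino group. So the five-membered ring is gone and a three-membered ring has taken its place. C2 has changed partners: it lets go of N3 and takes hold of C6, the carbon on the other side of N7.

The drawn structures show further shifts around these two events. C1-C6 drops to a single bond. N3-C1 rises to a double bond. C2-N7 rises to a double bond as well. I note that the reacting atoms form a ring of four atoms at the transition state.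

Now my questions. Where do C2 and C6 stand at the start of the stretch in which the bonds change? What is the energy there? Where on that stretch does the transition state lie? How long are the two bonds at that place, and how high is the top?

I fix my conventions, and then I walk. On bonding, charges are IAO charges and bond orders are Wiberg bond orders in the IAO basis. On energy, energies are given in electronic energy at B3LYP-D3(BJ)/def2-SVP in the gas phase, unless something else is named, and a barrier is counted from the minimum at the reactant end of the path.

I look at the distance across the ring from C2 to C6, and at the ring bond from C2 to N3. The calculation finds that at 3% of the stretch of the path in which the bonds change the electronic energy at B3LYP-D3(BJ)/def2-SVP in the gas phase is 38.4 kcal/mol above the minimum at the reactant end of the path, with C2-C6 at 2.08 Å (bond order 0.03), N3-C2 at 1.51 Å (1.00).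

I move on along the path and keep my eyes on the same pair of atoms around C2. The place I want next is the top itself. On its location, the transition state lies at 34% of the stretch of the path in which the bonds change. I ask how this place is to be classed by bond progress, and judged by how far the bond changes have come, the transition state is central.

What does the molecule look like there? In the optimised saddle-point region, at 34% of the stretch of the path in which the bonds change the electronic energy at B3LYP-D3(BJ)/def2-SVP in the gas phase is 93.8 kcal/mol above the minimum at the reactant end of the path, with C2-C6 at 1.74 Å (bond order 0.50), N3-C2 at 1.66 Å (0.68).

I also want to know how the bond changes are spread over the path, and the computed profile says that along the path the bonds change in one stage.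

Each of the two bonds has its own midpoint. For the new bond, C2-C6 reaches half of its change at 35% of the stretch of the path in which the bonds change. For the old one, N3-C2 reaches half of its change at 47% of that stretch.

The height remains. The path's own top gives a barrier of 93.8 kcal/mol in electronic energy above the minimum at the reactant end of the path at B3LYP-D3(BJ)/def2-SVP in the gas phase. A second evaluation on the same geometries yields a barrier of 89.9 kcal/mol in electronic energy above the minimum at the reactant end of the path at ωB97M-V/def2-TZVP//B3LYP-D3(BJ)/def2-SVP in the gas phase.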